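The two partners are methane, `[CH4:8]`, and a small cumulated system, `C[C:2]([N:6]=[C:4]=N)=[CH2:3]`. In the second molecule the methylene carbon C3 is doubly bonded to C2, which also bears a methyl group. C2 is joined to the nitrogen N6, and N6 is doubly bonded to C4, the middle carbon of the cumulated unit, whose other neighbour is a terminal nitrogen carrying one hydrogen. Methane brings only C8 and its hydrogens, among them H8.

Which bonds must change? The product is `[H]/N=[C:4](\[N:6]=[C:2](C)[CH3:3])[CH3:8]`. C8-H8 breaks. C3-H8 forms and C8-C4 forms, so the elements of methane end up on the two ends of the chain that runs from C3 to C4. Inside that chain C3-C2 drops to a single bond, C2-N6 rises to a double bond and C4-N6 drops to a single bond. The reacting atoms close a ring of six atoms at the transition state.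

What would one expect from the structures alone? The forecaster saw no plausible intermediate and expected a single transition state on a path in one stage. The forecaster reasoned that methane offers nothing to ease the loss of one of its hydrogens, so the barrier should be very high. It reasoned that the hydrogen would move readily over its short way, whereas the bond from the methyl carbon to C4 should need heavier atoms to reorganise. The break of C8-H8 was therefore expected to come before the closing of C8-C4. The forecaster thought that with such a barrier the transition state would sit midway.

How is the path to be read? As a convention, energies are given in electronic energy at B3LYP-D3(BJ)/def2-SVP in the gas phase, unless something else is named, and a barrier is counted from the complex of the two partners. For the bonds, the bond orders are of Wiberg's kind, in the IAO basis and the charges are IAO charges.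

How high is the top? The climb comes out as a barrier of 57.5 kcal/mol in electronic energy above the complex of the two partners at B3LYP-D3(BJ)/def2-SVP in the gas phase. A second treatment on the same geometry yields a barrier of 59.8 kcal/mol in electronic energy above the complex of the two partners at ωB97M-V/def2-TZVP//B3LYP-D3(BJ)/def2-SVP in the gas phase. On the height, the blind forecast of 55.0 kcal/mol for the barrier in electronic energy above the complex of the two partners at B3LYP-D3(BJ)/def2-SVP in the gas phase was 2.5 kcal/mol too low.

Where do the three atoms around H8 stand near the top? The thing to look at is the hydrogen between its two carbons, and the distance from C8 to C4: 49% into the stretch of the path in which the bonds change, the electronic energy at B3LYP-D3(BJ)/def2-SVP in the gas phase stands at 57.2 kcal/mol above the complex of the two partners; C3-H8 is 1.39 Å long (bond order 0.47), C8-C4 is 2.09 Å long (0.44), C8-H8 is 1.42 Å long (0.40).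

Where does the saddle point lie on this stretch? The blind forecast that the transition state would be central holds: judged by how far the bond changes have come, the transition state is central.

What remains to look at is the product end, where the question is how long the new carbon-carbon bond is once the hydrogen sits on C3. In the calculation, 99% into the stretch of the path in which the bonds change, the electronic energy at B3LYP-D3(BJ)/def2-SVP in the gas phase stands at 9.1 kcal/mol above the complex of the two partners; C3-H8 is 1.09 Å long (bond order 0.91), C8-C4 is 1.75 Å long (0.90), C8-H8 is 1.99 Å long (0.02).

Does any intermediate interrupt the way? Regarding the form of the path, the blind forecast that the path would run in one stage holds: the path runs in one stage.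

And the sequence of the bonds? The forecast that C8-H8 would change before C8-C4 along the path has the numbers leaning for it: the bond orders put C8-H8 ahead, though the lead is not wide enough on every measure for a firm call.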